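Begin with what is drawn, and with nothing else: `N(c1[c:8]cc(F)cc1Sc1ncccc1[N+](=O)[O-])(C(=O)C)C[CH:1]=[CH2:6]>>O=C(N1c2c(cc(c[c:8]2[C@@H:1]([CH2:6])C1)F)Sc1ncccc1[N+](=O)[O-])C`. C8 is a ring carbon with a free valence and no hydrogen. Its ring neighbour carries the nitrogen, which bears an acetyl group and the allyl chain. The ring carbon on the other side of that neighbour carries a sulfur atom, and the sulfur links to a nitropyridine ring. Fluorine sits on the ring carbon two bonds from C8. In the allyl chain, C1 is the inner carbon of the double bond, joined to the methylene group on nitrogen, and C6 is the terminal carbon. The drawing shows a five-membered ring closure by an aryl radical on an allyl group.

What has to change? C1-C8 forms, and C6-C1 becomes single, leaving C6 as the carbon with the free valence in the product. The drawing alone gives no lengths and no energies, and those have to be asked for.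

How long is the double bond C6-C1 in the reactant? The computation gives C6-C1 at 1.32 Å at the reactant end of the path. And where the new bond is being made, how far apart are C1 and C8, and how much has C6-C1 stretched? The computed structure has C1-C8 at 2.27 Å in the transition structure, with a C6-C1 distance of 1.35 Å in the transition structure. A sceptic wants the other side for comparison as well: what lengths do these two bonds take in the product? The calculated structure gives C1-C8 of length 1.52 Å in the path's last minimum, beside C6-C1 of length 1.48 Å in the path's last minimum.

Lengths leave the cost open. How high is the barrier, and what energy separates the two sides? For the energies, numbers mean gas-phase free energy (298 K and 1 atm, Grimme's treatment of low modes), counted from the minimum on the reactant side. A neural network potential named OrbMol v2 provided the energies and geometries. The step has a 4.2 kcal/mol barrier. Its balance comes to a -30.5 kcal/mol reaction energy, between the path's two minima. The path was traced from a single starting conformer. The potential imitates ωB97M-V/def2-TZVPD.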